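Student: If I quote a barrier for this cycloaddition, how does the number depend on the level it was evaluated at?

Tutor: Start from what the drawings show. The diene is `Br[C:1]([CH:3]=[CH2:7])=[CH2:4]`. Its carbon C1 carries the bromine and is joined to the methylene end C4 on one side and to C3 on the other; C3 in turn is joined to the second methylene end, C7. The partner is `COC(=O)[CH:5]=[O:9]`, an aldehyde whose carbon C5 bears a methyl ester group directly and is doubly bonded to O9. The product is `COC(=O)[C@@H:5]1[CH2:4][C:1](Br)=[CH:3][CH2:7][O:9]1`.

Reading the two sides against each other, C4-C5 forms and C7-O9 forms. C4-C1 drops to a single bond, C3-C7 drops to a single bond, and C5-O9 drops to a single bond, while C1-C3 rises to a double bond. The bromine therefore ends up on the ring double bond of the product, and the ester group stays on C5, next to the ring oxygen. At the saddle point the reacting atoms form a ring of six atoms, with the diene s-cis and the approach exo.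

The saddle point and the minima on both sides were all optimised at B3LYP-D3(BJ)/def2-SVP; every other level is a single point on those structures. Before any energy, the convention: unless something else is named, an energy here is an electronic energy at B3LYP-D3(BJ)/def2-SVP in the gas phase, and a barrier is counted from the separated molecules.

How high is the barrier at the geometry's own level? The calculation finds a barrier in electronic energy above the separated molecules at B3LYP-D3(BJ)/def2-SVP in the gas phase that comes to 12.2 kcal/mol. What does the step give back? The same treatment yields a reaction energy in electronic energy between the separate, relaxed molecules of the two sides at B3LYP-D3(BJ)/def2-SVP in the gas phase that comes to -34.0 kcal/mol.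

Now take the next level by name. What does it make of the same saddle point? Here one obtains a barrier in electronic energy above the separated molecules at PBE0-D3(BJ)/def2-TZVP//B3LYP-D3(BJ)/def2-SVP in the gas phase that comes to 12.7 kcal/mol. As for the shift, in electronic energy in the gas phase, the change from B3LYP-D3(BJ)/def2-SVP to PBE0-D3(BJ)/def2-TZVP//B3LYP-D3(BJ)/def2-SVP moves the barrier, counted from the separated molecules, by 0.5 kcal/mol, which counts as about the same. For the whole step this single point has a reaction energy in electronic energy between the separate, relaxed molecules of the two sides at PBE0-D3(BJ)/def2-TZVP//B3LYP-D3(BJ)/def2-SVP in the gas phase that comes to -37.1 kcal/mol.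

Then the third level. The single points there lead to a barrier in electronic energy above the separated molecules at ωB97M-V/def2-TZVP//B3LYP-D3(BJ)/def2-SVP in the gas phase that comes to 18.5 kcal/mol, and for the whole step to a reaction energy in electronic energy between the separate, relaxed molecules of the two sides at ωB97M-V/def2-TZVP//B3LYP-D3(BJ)/def2-SVP in the gas phase that comes to -33.7 kcal/mol. Which way does the barrier shift against the geometry's own level, and by how much? In electronic energy in the gas phase, the change from B3LYP-D3(BJ)/def2-SVP to ωB97M-V/def2-TZVP//B3LYP-D3(BJ)/def2-SVP raises the barrier, counted from the separated molecules, by 6.3 kcal/mol.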